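`C/[N:9]=[N+:1](\C)[N-:3]C1CC1.C[C:2]#[CH:6]`

How high is the barrier when these two molecules join, and where on the path does the transition state lie?

Good question, and the place to begin is the ring of five atoms in which the bonds change: N9, N1 and N3 from one molecule, C2 and C6 from the other. Here is the reaction as drawn: `C/[N:9]=[N+:1](\C)[N-:3]C1CC1.C[C:2]#[CH:6]>>C[N:9]1[N:1](C)[N:3](C2CC2)[CH:6]=[C:2]1C`. The step drawn here, read from left to right, is a 1,3-dipolar cycloaddition of an azimine to an alkyne.

Let us read the structures slowly, one atom at a time. In the azimine, the three nitrogens form a chain. N9 stands at one end of it, carries a methyl group and is drawn with a double bond to N1. N1 stands in the middle, carries a second methyl group and bears the formal positive charge. N3 stands at the other end, bears the formal negative charge and carries a cyclopropyl group. In the alkyne, C2 carries a methyl group, C6 carries a hydrogen, and the two are joined by a triple bond.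

Now turn to the right-hand side of the reaction. Each end of the nitrogen chain has picked up a carbon: N9 is bonded to C2, and N3 is bonded to C6. Two bonds form, then: N9-C2 and N3-C6. N1 takes on no new partner. N9-N1 drops to a single bond. C2 and C6 stay bonded to each other, now by a double bond. The product is a five-membered ring of three nitrogens and two carbons, each nitrogen still carrying its own group, and the drawing has no formal charges left.

That leaves three things to ask about the transition state: where it lies, how high it stands, and how far the forming bonds have come there. Two conventions apply to everything that comes next. Unless something else is named, an energy here is an electronic energy at B3LYP-D3(BJ)/def2-SVP in the gas phase, and a barrier is counted from the complex of the two partners. Also, by bond order is meant the Wiberg bond order in the IAO basis.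

Where does the transition state lie? The transition state comes at 43% of the stretch of the path in which the bonds change. How high does it stand? The calculation puts the climb at a 17.5 kcal/mol barrier in electronic energy above the complex of the two partners at B3LYP-D3(BJ)/def2-SVP in the gas phase. Beside it stands a 20.4 kcal/mol barrier in electronic energy above the complex of the two partners at ωB97M-V/def2-TZVP//B3LYP-D3(BJ)/def2-SVP in the gas phase. How far have the two forming bonds come at that point? The two forming bonds have made 31% of their change in bond order at the transition state, on average: by that measure (under 40% early, over 60% late) it is early; where it lies on the way, in per cent of the stretch, is another measure. The path runs in one stage.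

Now keep your eye on N9 and C2, and on N3 and C6. 50% into the stretch of the path in which the bonds change, the electronic energy at B3LYP-D3(BJ)/def2-SVP in the gas phase stands at 16.8 kcal/mol above the complex of the two partners; N9-C2 is 2.15 Å long (bond order 0.39), N3-C6 is 2.00 Å long (0.46). Stay with N9-C2 and N3-C6. 96% into that stretch the energy stands at -29.6 kcal/mol; N9-C2 is 1.60 Å long (bond order 0.94), N3-C6 is 1.50 Å long (1.00). The point at 96% of that stretch is not the path's end: its energy stands 14.8 kcal/mol above the minimum at the product end of the path. The calculation gives a -44.4 kcal/mol reaction energy in electronic energy between the minima at the two ends of the path at B3LYP-D3(BJ)/def2-SVP in the gas phase.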